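Every bond stays put here: the same atoms are joined on both sides of the step, and start and end are drawn alike. The two molecules are `c1cc(-n2c(S[C@@H:4](C)[C:2](=[O:3])[NH:5][c:6]3n(C)nc(C)c3)nc3c2cccc3)ccc1OC`, case A, and `CC1NC(C)=[C:7]([C:9]([NH:10][c:11]2noc(c2)C)=[O:8])C(C=1C(Nc1noc(c1)C)=O)c1ccc[nH]1`, case B. The step, each time, is a turn about the bond from carbon to nitrogen in an N-aryl amide. Alike at the moving part: a carbonyl carbon is bonded to a nitrogen, and that nitrogen carries a hydrogen and a five-membered aromatic ring. Different at the moving part: in case A, C6 sits in a ring with two adjacent nitrogens, one bearing a methyl group, and C2 hangs on C4, a saturated carbon holding a methyl group and a sulfur link out to a fused ring system. In case B, C11 sits in a ring with an adjacent oxygen and nitrogen, and C9 hangs on C7, a doubly bonded carbon of a six-membered ring that also carries a second amide group. OrbMol v2 (a neural network potential) gave the geometries and energies. Reading the drawings, the turn has to carry the two partners of the amide nitrogen past the carbonyl oxygen, and case A gets walked through first. The side of O3 of case A is held by H5 before the turn and by C6 after the turn. The torsion angle O3-C2-N5-H5 of case A reads 68° at the transition state, against about 5° before the turn and about 175° after the turn. The torsion O3-C2-N5-C6 of case A is about -175° before the turn, -61° in the transition structure and about 15° after the turn. OrbMol v2 imitates ωB97M-V in def2-TZVPD. Now the atoms around C2-N5, starting from the way its neighbours sit. At the transition state H5 and C6 of case A straddle the carbonyl plane and lean toward O3. At the transition state C2-N5 of case A comes to 1.44 Å; it is 1.38 Å before the turn and 1.37 Å after the turn. The sum of the three bond angles at N5 of case A goes from 360° before the turn to about 335° at the saddle point and to 357° after the turn. Before the turn C2-O3 of case A is 1.21 Å, at the transition state 1.20 Å, after the turn 1.21 Å. Before the turn C2-C4 of case A is 1.53 Å, at the transition state 1.53 Å, after the turn 1.54 Å. The group joined through N5-C6 of case A turns as well. Energies are gas-phase electronic energy, measured from the starting form. The turn here costs a 16.4 kcal/mol barrier for case A. A single starting conformer stands behind each barrier. Counted from the start, the final form of case A is 1.4 kcal/mol higher, which leaves a return barrier of case A of 15.0 kcal/mol. Now case B, the same motion on a different frame. C11 and H10 of case B trade places: C11 is on the side of O8 before the turn, H10 after the turn. C9-N10 of case B goes from 1.37 Å before the turn to 1.46 Å at the saddle and to 1.38 Å after the turn. C7-C9 of case B turns as well on the way, and the group joined through N10-C11 of case B turns as well. The profile here carries a barrier of 11.2 kcal/mol for case B. The second minimum of case B sits 3.2 kcal/mol above the first. Each molecule has a single located transition state here, and more may exist. Now the two side by side. The barrier of case A is 5.2 kcal/mol higher than that of case B. Keep the drawings in view here: the aromatic rings on the nitrogen differ, and the carbons on the carbonyl differ too. These are different molecules, so a gap in barrier need not come from the axis alone.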